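In `CC[C:2]#[C:8][CH2:6][O:5][S@@:3](C)=O>>CC[C:2](=[C:8]=[CH2:6])[S@:3](C)(=O)=[O:5]`, the bond C2-S3 has to form and the bond C6-O5 has to break. The step drawn here, read from left to right, is a [2,3] rearrangement of a propargyl sulfinate to an allenyl sulfone. The drawn structures supply the surroundings of these two bonds. C2 carries the ethyl group and is one end of the triple bond to C8. C6 is a methylene group standing between C8 and O5, and S3 carries the methyl group and an oxo oxygen beside O5. C2-C8 is a triple bond in the reactant and a double bond in the product, whereas C8-C6 and O5-S3 are single in the reactant and double in the product. S3 stays bound to O5 and takes C2 as a new neighbour, so the sulfur atom moves across the three-carbon chain from one end to the other.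

Several questions are open at this point. Does an intermediate lie on the way from one drawn structure to the other? How long are C2-S3 and C6-O5 at the saddle point, and how far has each come? Where does that point lie between reactant and product? How high is the barrier, and where does the step end?

On the computed path, along the path the bonds change in one stage, and the saddle point has a single imaginary frequency of 387i cm-1. There, the reacting atoms C2, C8, C6, O5 and S3 form a ring of five atoms. The optimised structure has 2.28 Å for C2-S3 and 1.90 Å for C6-O5 at the transition state. For comparison, the ends of the path have C6-O5 measuring 1.43 Å at the reactant end of the path and C2-S3 measuring 1.83 Å at the product end of the path.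

Bond orders are Wiberg bond orders in the IAO basis and charges are IAO charges, at B3LYP-D3(BJ)/def2-SVP. The saddle point carries a bond order of 0.32 for C2-S3 at the transition state and a bond order of 0.46 for C6-O5. In terms of progress, C2-S3 has covered 45% of the way to its product bond order, and C6-O5 has covered 51% of the way to its product bond order. The two forming and breaking bonds have made 48% of their change in bond order on average. The structure is assigned a synchronicity of 0.94 at the transition state. This is a central transition state. Within the ring, the same structure holds a bond order of 1.41 for C8-C6 at the transition state, a bond order of 2.27 for C2-C8 and a bond order of 0.97 for O5-S3.

With O5 leaving C6 and S3 taking on C2, how does charge shift on these two heteroatoms? The reactant has O5 with a charge of -0.57 e at the reactant end of the path and S3 with a charge of 1.24 e. At the saddle point the calculation places O5 with a charge of -0.72 e at the transition state and S3 with a charge of 1.50 e.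

How high, then, is the climb to this structure? Unless something else is named, an energy here is an electronic energy at ωB97M-V/def2-TZVP on geometries from B3LYP-D3(BJ)/def2-SVP in the gas phase, and a barrier is counted from the minimum at the reactant end of the path. The calculation gives a 33.3 kcal/mol barrier in electronic energy above the minimum at the reactant end of the path at ωB97M-V/def2-TZVP//B3LYP-D3(BJ)/def2-SVP in the gas phase. The step ends with a reaction energy of -11.6 kcal/mol in electronic energy between the minima at the two ends of the path at ωB97M-V/def2-TZVP//B3LYP-D3(BJ)/def2-SVP in the gas phase.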